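In `Fc1c(F)c(F)c(/[CH:8]=[CH:1]/[CH2:3][Si:6](F)(F)F)c(F)c1F>>Fc1c(F)c(F)c([C@H:8]([CH:1]=[CH2:3])[Si:6](F)(F)F)c(F)c1F`, the bond Si6-C8 has to be made and the bond Si6-C3 has to be broken. As drawn, from left to right, this step is a 1,3-silyl shift of an allylsilane. The silicon with its three fluorines starts on the methylene end C3 and finishes on C8, the carbon that carries the ring with five fluorines. The double bond shifts in the same step: C1-C8 drops to a single bond and C3-C1 rises to a double bond, which leaves a terminal vinyl group on C8, a stereocentre in the product as drawn.

Three questions stand open. How high is the saddle point on the way from one end to the other? How far does that figure move when the kind of energy changes, and how far when the level changes on the same geometries? And where does the step end, counted from its start?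

Barriers are counted from the reactant at its lowest located minimum; unless something else is named they are given in electronic energy, in the gas phase, at ωB97M-V/def2-TZVP//B3LYP-D3(BJ)/def2-SVP. On that footing the calculation finds a barrier above the reactant at its lowest located minimum, in electronic energy at ωB97M-V/def2-TZVP//B3LYP-D3(BJ)/def2-SVP in the gas phase that comes to 46.3 kcal/mol.

Now the kinds of energy, one at a time, beginning from this bare electronic value. Zero-point energy comes in next, with a barrier above the reactant at its lowest located minimum, in electronic energy with zero-point energy at ωB97M-V/def2-TZVP//B3LYP-D3(BJ)/def2-SVP in the gas phase that comes to 45.5 kcal/mol. Going from electronic energy to electronic energy with zero-point energy at B3LYP-D3(BJ)/def2-SVP in the gas phase moves the barrier, counted from the reactant at its lowest located minimum, by 0.8 kcal/mol, which counts as about the same. The enthalpy of activation is the difference in enthalpy between the saddle point and the reactant. For this step the calculation has a barrier above the reactant at its lowest located minimum, in enthalpy at ωB97M-V/def2-TZVP//B3LYP-D3(BJ)/def2-SVP in the gas phase that comes to 44.9 kcal/mol. Going from electronic energy to enthalpy at B3LYP-D3(BJ)/def2-SVP in the gas phase lowers the barrier, counted from the reactant at its lowest located minimum, by 1.4 kcal/mol. Then comes a barrier above the reactant at its lowest located minimum, in free energy (harmonic, 1 atm) at ωB97M-V/def2-TZVP//B3LYP-D3(BJ)/def2-SVP in the gas phase that comes to 48.8 kcal/mol. Going from electronic energy to free energy (harmonic, 1 atm) at B3LYP-D3(BJ)/def2-SVP in the gas phase raises the barrier, counted from the reactant at its lowest located minimum, by 2.5 kcal/mol. With the treatment of the low modes changed, the result is a barrier above the reactant at its lowest located minimum, in free energy (low modes after Grimme, 1 atm) at ωB97M-V/def2-TZVP//B3LYP-D3(BJ)/def2-SVP in the gas phase that comes to 47.3 kcal/mol. A change of standard state brings a barrier above the reactant at its lowest located minimum, in free energy (harmonic, 1 M) at ωB97M-V/def2-TZVP//B3LYP-D3(BJ)/def2-SVP in the gas phase that comes to 48.8 kcal/mol. The low-mode treatment on that standard state brings a barrier above the reactant at its lowest located minimum, in free energy (low modes after Grimme, 1 M) at ωB97M-V/def2-TZVP//B3LYP-D3(BJ)/def2-SVP in the gas phase that comes to 47.3 kcal/mol. Going from electronic energy to free energy (harmonic, 1 M) at B3LYP-D3(BJ)/def2-SVP in the gas phase raises the barrier, counted from the reactant at its lowest located minimum, by 2.5 kcal/mol.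

All of these numbers share one set of geometries, and the next question keeps them while the level changes. The barrier in electronic energy above the reactant at its lowest located minimum in the gas phase, always with the saddle point and the minima on both sides as optimised at B3LYP-D3(BJ)/def2-SVP, comes to 45.4 kcal/mol at B3LYP-D3(BJ)/def2-SVP, 48.8 kcal/mol at B3LYP/6-31G(d), 48.1 kcal/mol at ωB97X-D/6-311+G(d,p), 45.6 kcal/mol at ωB97X-D/def2-SVP and 46.3 kcal/mol at ωB97M-V/def2-TZVP. Three of those levels also stand against the level of the geometries as shifts. Going from B3LYP-D3(BJ)/def2-SVP to B3LYP/6-31G(d)//B3LYP-D3(BJ)/def2-SVP, in electronic energy in the gas phase, raises the barrier, counted from the reactant at its lowest located minimum, by 3.4 kcal/mol. On the same footing, going from B3LYP-D3(BJ)/def2-SVP to ωB97X-D/6-311+G(d,p)//B3LYP-D3(BJ)/def2-SVP, in electronic energy in the gas phase, raises the barrier, counted from the reactant at its lowest located minimum, by 2.7 kcal/mol. Last of the three, going from B3LYP-D3(BJ)/def2-SVP to ωB97X-D/def2-SVP//B3LYP-D3(BJ)/def2-SVP, in electronic energy in the gas phase, moves the barrier, counted from the reactant at its lowest located minimum, by 0.2 kcal/mol, which counts as about the same.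

What remains is where the step leads. The step has a reaction energy between the minima at the two ends of the path, in electronic energy at B3LYP-D3(BJ)/def2-SVP in the gas phase that comes to 5.5 kcal/mol. The path closes with a reaction energy between the minima at the two ends of the path, in electronic energy at ωB97M-V/def2-TZVP//B3LYP-D3(BJ)/def2-SVP in the gas phase that comes to 5.0 kcal/mol.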